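`N#C[C:3]1(C#N)[CH2:9][N:2]1c1ccc(C2CCC2)cc1`

Which bonds between N2, C3 and C9 have to be made and broken in `N#C[C:3]1(C#N)[CH2:9][N:2]1c1ccc(C2CCC2)cc1>>N#C[C-:3](C#N)[N+:2](c1ccc(C2CCC2)cc1)=[CH2:9]`? The step drawn here, read from left to right, is a ring opening of an aziridine to an azomethine ylide. C3-C9 breaks. N2-C9 rises to a double bond. Among atoms that stand apart in the reactant, no new bond forms.

What is the reactant? It is a three-membered ring of one nitrogen and two carbons, with N2, C3 and C9 as its ring atoms. All three of these atoms are reacting atoms, and the bond that breaks is the ring bond between the two carbons.

What sits at each of the reacting atoms? C3 carries two cyano groups and bears no hydrogen. C9 is the methylene of the ring, with two hydrogens and no other group. N2 carries an aryl group: a benzene ring with a cyclobutyl group para to the nitrogen.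

What stays as it is? N2 remains bonded to C3. The two cyano groups remain on C3, the two hydrogens on C9 and the aryl group on N2. The benzene ring and the four-membered ring of the cyclobutyl group take no part in the bond changes as drawn.

What is new in the product? The three-membered ring has opened to a chain of three atoms with N2 at its centre. N2 now bears a formal positive charge and a double bond to C9, and C3 now bears a formal negative charge. The two formal charges are equal and opposite, so the product carries no net charge.

Gas phase, electronic energies, barriers from the reactant at its lowest located minimum; the geometries come from B3LYP-D3(BJ)/def2-SVP. 24.1 kcal/mol at B3LYP-D3(BJ)/def2-SVP, 24.7 kcal/mol at B3LYP-D3(BJ)/def2-TZVP: this step's barrier moves by +0.6 kcal/mol between the two. Of its class 57 steps are computed alike: for them that move has a median of +0.6 kcal/mol, and eight of ten lie between 0.0 kcal/mol and +0.6 kcal/mol: this step lies at the upper edge of that span. The barrier at B3LYP-D3(BJ)/def2-SVP with the class's median added came within 0.6 kcal/mol of the barrier at B3LYP-D3(BJ)/def2-TZVP in eight of ten or more of these steps: allow for as much on a next step of the class. On this step itself 24.1 kcal/mol with the median added gives 24.7 kcal/mol, 0.0 kcal/mol from the 24.7 kcal/mol at B3LYP-D3(BJ)/def2-TZVP: within that allowance. With the geometries unchanged, a better level, ωB97M-V/def2-TZVP, gives this step a barrier of 32.1 kcal/mol.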